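Bonds to make in `[N-:4]=[N+:7]=[O:2].Fc1ccc(C[C:6]#[CH:5])cc1>>Fc1ccc(C[c:6]2[n:4][n:7][o:2][cH:5]2)cc1`: O2-C5 and N4-C6; none has to break as drawn. As drawn, from left to right, this step is a 1,3-dipolar cycloaddition of nitrous oxide to an alkyne. The three-atom partner is `[N-:4]=[N+:7]=[O:2]`: N4 is one end of the chain and carries the formal negative charge, N7 is the middle atom and carries the formal positive charge, and O2 is the other end, with no formal charge. Both links of that chain are drawn as double bonds. The other partner, `Fc1ccc(C[C:6]#[CH:5])cc1`, is a terminal alkyne. C5 is the alkyne carbon that bears hydrogen, and C6 is the internal alkyne carbon, which bears a methylene group. That methylene group is attached to a benzene ring with a fluorine para to it. The product is `Fc1ccc(C[c:6]2[n:4][n:7][o:2][cH:5]2)cc1`, with a five-membered ring running O2, N7, N4, C6, C5 and no formal charge on any atom. O2-N7 drops to a single bond, and C5-C6, a triple bond in the alkyne, becomes a ring bond. All barriers rest on electronic energies from B3LYP-D3(BJ)/def2-SVP; a barrier is counted from the separated molecules; the structures are the gas-phase ones throughout, and a solvent model is laid on them in single-point calculations. The barrier of this step is 22.9 kcal/mol in the gas phase, 24.9 kcal/mol in a conductor-like polarizable continuum model of acetonitrile, and the shift is +2.0 kcal/mol. With 99 steps of this class counted, the shift of the barrier has +1.7 kcal/mol as its median and +1.3 kcal/mol to +2.3 kcal/mol as the span of eight in ten; this step, itself counted, lies within that span. Should a further step of the class come up, the estimate of the barrier in the conductor-like model of acetonitrile is the value in the gas phase plus 1.7 kcal/mol, in most cases within 0.6 kcal/mol, the farthest that the span runs from its median; the margin tells how well the one medium's barrier can stand in for the other's, nothing on the continuum model's accuracy. Carried out on this step, the rule gives 22.9 kcal/mol plus 1.7 kcal/mol, that is 24.6 kcal/mol, while the conductor-like model of acetonitrile gives 24.9 kcal/mol; the gap, 0.3 kcal/mol, lies inside the margin; had nothing been added, 2.0 kcal/mol would lie between the two.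

How often such an estimate holds was counted on some computed cases of the class; for further cases it may hold less often.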